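The bond to be made in `C/[C:7](N)=[C:5](/N)[O:6][CH:8]=O>>C[C@:7](N)([CH:8]=O)[C:5](N)=[O:6]` is C7-C8, which forms. The bond to be broken is C8-O6, which breaks. What changes in this step is this: a carbon-carbon bond forms, a carbon-oxygen bond breaks, a carbon-oxygen single bond becomes a double bond and a carbon-carbon double bond becomes a single bond; the class of this step holds steps that start from one molecule, taken from a public data set and computed anew, that share one pattern of such changes with it. Membership goes by the changing bonds and by which of them share an atom, not by what else the molecule bears; the largest member has 10 non-hydrogen atoms. The reactant is a formate ester: O6 joins the formyl carbon C8, which bears one hydrogen and a doubly bonded oxygen, to the alkene carbon C5. C5 bears an amino group besides O6 and is doubly bonded to C7, which carries a methyl group and a second amino group. As drawn, the methyl group on C7 stands trans to the amino group on C5 across that double bond. The formyl group passes from O6 to C7, two atoms that are both bonded to C5 in the reactant. C5-O6 rises to a double bond, and C5-C7 drops to a single bond. At the saddle point the reacting atoms C5, O6, C8 and C7 form a ring of four atoms. In the product, C7 is a stereocentre with four different substituents: the methyl group, the amino group, the formyl group through C8 and the primary amide carbon C5, whose carbonyl oxygen is O6. Barriers from the minimum at the reactant end of the path, in electronic energy, in the gas phase, on geometries optimised at B3LYP-D3(BJ)/def2-SVP. This step's barrier reads 36.3 kcal/mol at B3LYP/def2-SVP and 35.3 kcal/mol at B3LYP-D3(BJ)/def2-SVP, a move by -1.0 kcal/mol. In its class, 82 steps computed alike, the same change comes to -0.6 kcal/mol in the median and to between -1.8 kcal/mol and -0.1 kcal/mol in eight of ten: this step lies inside that span. The class's median move, -0.6 kcal/mol, is smaller than the allowance, so it is the allowance that counts; take the barrier at B3LYP/def2-SVP of a next step computed alike and add the median of its class; the barrier at B3LYP-D3(BJ)/def2-SVP should lie within 1.2 kcal/mol of that: the sum lay that near in eight of ten or more of the steps counted. On this step itself the barrier at B3LYP/def2-SVP lies 1.0 kcal/mol from the one at B3LYP-D3(BJ)/def2-SVP; the median added brings it to 35.7 kcal/mol, 0.4 kcal/mol away: within the allowance. This step belongs to the 82 steps counted.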